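Which bonds change in `C[C:3]1(C)[S:6][CH:9]=[CH:2][CH:4]=[C:7]1c1ccncc1>>C[C:3](C)=[C:7](c1ccncc1)/[CH:4]=[CH:2]\[CH:9]=[S:6]`, and what barrier does this step have?

Start with the bonds to be made and broken, reading them from the labels. S6-C3 breaks. S6-C9, C3-C7 and C4-C2 each rise to a double bond, and C7-C4 and C2-C9 each drop to a single bond.

The step drawn here, read from left to right, is a six-electron ring opening of a 2H-thiopyran, in which the bond from sulfur to the saturated ring carbon breaks, to an open-chain thiocarbonyl compound with a cis middle double bond.

Now take the reactant slowly, going once round its six-membered ring of sulfur and five carbons. S6 is bonded to C3 and C9. C3 is the saturated ring carbon: it bears two methyl groups and is joined to C7. C7 carries a pyridine ring, attached through the carbon para to the ring nitrogen, and is double-bonded to C4. C4 is joined to C2, which is double-bonded to C9, and each of these three carbons bears one hydrogen. What is new in the product is an open chain with a double bond at each end: S6 now stands terminal on C9 as the thiocarbonyl sulfur, and C3, with its two methyl groups, has become an alkene carbon.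

Gas phase, electronic energies, barriers from the reactant at its lowest located minimum; the geometries come from B3LYP-D3(BJ)/def2-SVP. At B3LYP/def2-SVP this step's barrier is 22.4 kcal/mol, at B3LYP-D3(BJ)/def2-SVP 22.8 kcal/mol: a move by +0.4 kcal/mol. In its class 290 steps are computed alike, median move +0.1 kcal/mol; eight of ten are found in the span from -0.1 kcal/mol to +0.5 kcal/mol: this step lies inside that span. Little comes from the class's median move, +0.1 kcal/mol, so look to the allowance; the B3LYP-D3(BJ)/def2-SVP barrier of a next step computed alike is estimated from its B3LYP/def2-SVP barrier by adding the class's median, and 0.4 kcal/mol is the allowance: among the steps counted the allowance covered eight of ten or more. Taken as it is, this step's barrier at B3LYP/def2-SVP misses the one at B3LYP-D3(BJ)/def2-SVP by 0.4 kcal/mol; with the median added it reads 22.5 kcal/mol and misses by 0.3 kcal/mol: within the allowance. The 290 steps counted include this step. On the same geometries the more reliable ωB97M-V/def2-TZVP gives this step a barrier of 30.8 kcal/mol.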